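`c1cc([C@H:2]([CH3:5])[O:4][CH:7]=[O:3])co1`

Notes to self: C2 is the carbon to watch, and it bears a furan ring, a methyl group, the ester oxygen O4 and one hydrogen, as drawn here: `c1cc([C@H:2]([CH3:5])[O:4][CH:7]=[O:3])co1>>c1cc([CH:2]=[CH2:5])co1.[O:4]=[CH:7][OH:3]`. The step drawn here, read from left to right, is an ester pyrolysis (syn elimination of an acid from a carboxylic or carbonic ester).

Left side, slowly. The reactant is a formate ester. Its furan ring has five atoms, and the side chain sits on a ring carbon that has no bond to the ring oxygen. C2 has four different groups on it and is drawn as a stereocentre. Its neighbour C5 is the methyl carbon, and H5 is one of the three hydrogens on C5. O4 links C2 to the formyl carbon C7, which bears one hydrogen, a single bond to O4 and a double bond to the carbonyl oxygen O3.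

Now walk the chain of reacting atoms: H5 on C5, C5 on C2, C2 on O4, O4 on C7, C7 on O3. H5 and O3 are its two ends, and across the arrow H5-O3 forms. H5-C5 breaks and C2-O4 breaks. Three bonds keep their atoms and change their order: C5-C2 rises to a double bond, O4-C7 rises to a double bond, and C7-O3 drops to a single bond. At the saddle point, these six reacting atoms form a ring. The furan ring is drawn the same on both sides of the arrow.

New on the right are two molecules: a vinylfuran, with C2 bearing the ring and one hydrogen and C5 bearing two hydrogens at the end of the vinyl group, and formic acid, in which O3 bears the former H5 and O4 is the carbonyl oxygen.

Both barriers count from the reactant at its lowest located minimum, at B3LYP-D3(BJ)/def2-SVP in the gas phase, with geometries and harmonic frequencies of that level; in this class one molecule passes through the saddle point. Added here is the change in zero-point energy, the energy that a molecule's vibrations keep even at absolute zero. This reaction's barrier: 42.0 kcal/mol in electronic energy, 37.5 kcal/mol with zero-point energy; the correction is -4.5 kcal/mol. Four in five of 208 counted reactions of the class show a correction from -5.1 kcal/mol to -4.2 kcal/mol, median -4.7 kcal/mol. Taking 4.7 kcal/mol off the electronic barrier of each of these reactions gave the one with zero-point energy to within 0.5 kcal/mol in at least four cases in five: the margin to keep. Here: 42.0 kcal/mol less 4.7 kcal/mol leaves 37.3 kcal/mol, against 37.5 kcal/mol computed: 0.2 kcal/mol apart, inside the margin.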